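What was open to the forecaster? Only the drawing: `COc1cccc[c:8]1[C:4](=O)[N:3]=[N+:6]=[N-:5]` going over to `COc1ccccc1N=C=O` and `N#N`, plus the list of bonds that change. Hidden from it was every number of the calculation: each energy, each length, each bond order.

What does the drawing settle? The carbonyl carbon C4 carries the ring carbon C8 on one side and the azide chain N3, N6, N5 on the other. A methoxy group stands on the ring carbon next to C8. C8-N3 forms, C8-C4 and N3-N6 break, and N6 and N5 leave as dinitrogen.

What can be reasoned from that alone? The forecaster reasoned that the aryl ring would migrate with its bonding pair. It argued that a donor on the ring should ease the partial positive charge building on C8. The forecaster judged the methoxy group a good donor through the ring, and it expected a barrier a little below that of unsubstituted benzoyl azide. The forecaster expected the loss of dinitrogen to run somewhat ahead of the aryl shift. C8 should still stand closer to C4 than to N3, with C8-C4 only moderately lengthened and C8-N3 still long. The forecaster concluded that the transition state would be central, with bond breaking well under way and bond making only partly developed.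

That leaves a height, two lengths and a position along the path to check. A height needs its terms stated: what follows is electronic energy at B3LYP-D3(BJ)/def2-TZVP on geometries from B3LYP-D3(BJ)/def2-SVP in the gas phase wherever nothing else is named, with each barrier counted from the reactant at its lowest located minimum.

How far apart do the two ends of the step lie? The calculation has a reaction energy in electronic energy between the separate, relaxed molecules of the two sides at B3LYP-D3(BJ)/def2-TZVP//B3LYP-D3(BJ)/def2-SVP in the gas phase that comes to -54.0 kcal/mol.

And how high is the pass between them, and how much does that height depend on the method? Keeping the structures of the saddle point and of the minima on both sides as B3LYP-D3(BJ)/def2-SVP gave them, the barrier in electronic energy above the reactant at its lowest located minimum in the gas phase is 36.2 kcal/mol at B3LYP-D3(BJ)/def2-SVP, 30.9 kcal/mol at B3LYP/6-31G(d), 41.0 kcal/mol at PBE0-D3(BJ)/def2-SVP, 30.9 kcal/mol at ωB97X-D/6-311+G(d,p) and 29.8 kcal/mol at B3LYP-D3(BJ)/def2-TZVP. The blind forecast of 27.0 kcal/mol for the barrier in electronic energy above the reactant at its lowest located minimum at B3LYP-D3(BJ)/def2-TZVP//B3LYP-D3(BJ)/def2-SVP in the gas phase lies 2.8 kcal/mol under the calculated value.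

What does a surrounding medium do to the barrier? Going from the gas phase to a conductor-like polarizable continuum model of acetonitrile at B3LYP-D3(BJ)/def2-SVP, in electronic energy, lowers the barrier, counted from the reactant at its lowest located minimum, by 2.1 kcal/mol. Going from the gas phase to a conductor-like polarizable continuum model of toluene at B3LYP-D3(BJ)/def2-SVP, in electronic energy, lowers the barrier, counted from the reactant at its lowest located minimum, by 1.1 kcal/mol.

Is there a single saddle point to examine? The path has a single stage, and the transition state has a single imaginary frequency of 600i cm-1. Which atoms carry that mode? Of the stretching of the three forming and breaking bonds in the imaginary mode, N3-N6 makes up 69%, and of the stretching of the three forming and breaking bonds in the imaginary mode, C8-N3 makes up 29%. Of the stretching of the three forming and breaking bonds in the imaginary mode, C8-C4 makes up 1%.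

Now the geometry, one bond at a time. The target for the new bond is C8-N3 at 1.39 Å at the product end of the path, and the optimised saddle point has C8-N3 at 2.11 Å at the transition state. The forecast of 2.05 Å for C8-N3 is 0.06 Å shorter than the calculated value and counts as a hit.

What about the bond that the ring has to leave? The reactant has C8-C4 at 1.48 Å at the reactant end of the path, and the saddle point has C8-C4 at 1.55 Å at the transition state. The forecast of 1.85 Å for C8-C4 is 0.30 Å longer than the calculated value.

The remaining bond, the one to the departing dinitrogen, shows N3-N6 at 1.23 Å at the reactant end of the path and N3-N6 at 1.74 Å at the transition state.

Lengths say where the atoms stand, and the bonding needs a measure of its own, so that measure has to be named: charges are IAO charges and bond orders are Wiberg bond orders in the IAO basis, at B3LYP-D3(BJ)/def2-SVP.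

What does the bonding look like at the saddle point? The calculation has a bond order of 0.19 for C8-N3 at the transition state, a bond order of 0.81 for C8-C4 and a bond order of 0.54 for N3-N6. Beside them stand a bond order of 1.39 for C4-N3 and a bond order of 2.84 for N6-N5.

How far has each bond come, then, on its own scale? C8-N3 stands at 17% of its change in bond order, C8-C4 stands at 22% of its change in bond order, and N3-N6 stands at 63% of its change in bond order. Over the whole path, along the path C8-N3 lags behind N3-N6, and along the path C8-C4 lags behind N3-N6. On average the three forming and breaking bonds stand at 34% of their change in bond order at the transition state, and the structure has a synchronicity of 0.57 at the transition state.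

As for where the saddle point lies, the blind forecast that the transition state would be central does not hold: the saddle point is early.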